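Which bonds change in the step `CC(=O)[N-:7][N+:3](C)=[CH2:6].N#CC[CH:2]=[CH2:1]>>CC(=O)[N:7]1[N:3](C)[CH2:6][CH2:1][C@H:2]1CC#N`, and what are the molecules on each side? The bonds to be made are C6-C1 and N7-C2; C6-N3 drops to a single bond, and C1-C2 drops to a single bond. The step drawn here, read from left to right, is a 1,3-dipolar cycloaddition of an azomethine imine to an alkene. The three-atom chain of the azomethine imine runs C6, N3, N7. C6 is a methylene end, double-bonded to N3. N3 carries the formal positive charge and a methyl group, and it is singly bonded to N7. N7 carries the formal negative charge and an acetyl group. The alkene is a terminal one: C1 is its methylene end, and C2 carries one hydrogen and the cyanomethyl group. On the right stands one molecule with no formal charges. No pair of atoms bonded on the left is apart on the right. The ring of the product is a pyrazolidine of five atoms: N7, N3, C6, C1 and C2. C6 and C1 are now ring methylene groups, joined by the new bond. The acetyl group stands on N7 and the methyl group on N3. C2, bonded to N7, bears the cyanomethyl group and is drawn as a stereocentre of one defined configuration. One set of geometries, optimised at B3LYP-D3(BJ)/def2-SVP, serves both levels; reaction energies are differences between the separate, relaxed molecules of the two sides; all energies are electronic energies in the gas phase. This step's reaction energy reads -49.8 kcal/mol at M06-2X/def2-TZVP and -52.2 kcal/mol at ωB97M-V/def2-TZVP: the reaction energy shifts by -2.4 kcal/mol. Over 238 counted steps of this class, the shift has a median of -2.9 kcal/mol, eight of ten from -3.4 kcal/mol to -2.3 kcal/mol; this step is among those counted and lies inside that span. On a further step of the class, the class's rule gives its reaction energy at ωB97M-V/def2-TZVP as the one at M06-2X/def2-TZVP less 2.9 kcal/mol, give or take 0.6 kcal/mol, as far as that span reaches from the median; the margin tells how well the one level can stand in for the other in this class, not how accurate either is. On this step: -49.8 kcal/mol less 2.9 kcal/mol gives -52.7 kcal/mol, against -52.2 kcal/mol at ωB97M-V/def2-TZVP; 0.5 kcal/mol apart, inside the margin.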